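`C[C:5](=[CH2:6])[CH-:1][N+:7](Cc1ccccc1)=[CH2:4]`

The one change sits on N7: a benzyl group in one member, a 4-cyanophenyl group in the other. Here is the benzyl member, `C[C:5](=[CH2:6])[CH-:1][N+:7](Cc1ccccc1)=[CH2:4]>>C[C:5]1=[CH:1][N:7](Cc2ccccc2)[CH2:4][CH2:6]1`. Here is the 4-cyanophenyl member, `C[C:5](=[CH2:6])[CH-:1][N+:7](c1ccc(C#N)cc1)=[CH2:4]>>C[C:5]1=[CH:1][N:7](c2ccc(C#N)cc2)[CH2:4][CH2:6]1`. I read the drawings. In the benzyl member a methylene link stands between N7 and the phenyl ring. In the 4-cyanophenyl member N7 is bonded straight to the ring, and the cyano group stands on the ring carbon opposite.

Now the reacting atoms. C4 is the methylene end on N7. C6 is the methylene end on C5. C4-C6 forms, and that is the one new bond. The ring closes through N7, C4, C6, C5 and C1. C5-C6 drops to a single bond. N7-C4 drops to a single bond. C1-C5 rises to a double bond. N7 keeps its three neighbours. The changed group sits on N7, and N7 is the direct neighbour of C4, an atom that gains a bond.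

Three questions, then. What does this swap do to the barrier? How far has C4-C6 come at each transition state? Where does each step end? I take them in that order.

The energies need a convention. What follows is electronic energy at ωB97M-V/def2-TZVP on geometries from B3LYP-D3(BJ)/def2-SVP in the gas phase wherever nothing else is named, with each barrier counted from the reactant at its lowest located minimum. Now the barrier. In the calculation, from the 4-cyanophenyl member to the benzyl member the barrier in electronic energy above the reactant at its lowest located minimum at ωB97M-V/def2-TZVP//B3LYP-D3(BJ)/def2-SVP in the gas phase goes up by 1.3 kcal/mol, from 7.8 kcal/mol to 9.1 kcal/mol.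

I go to the two transition states. C4-C6 is the bond I ask about. To judge how far it has come I need a scale: bond orders are Wiberg bond orders in the IAO basis, at B3LYP-D3(BJ)/def2-SVP. I hold the two members side by side. The share of its change in bond order that C4-C6 has made at the transition state of the 4-cyanophenyl member, 29%, and that at the transition state of the benzyl member, 32%, are about the same. I note that as the finding for this bond. Where does each saddle point stand on its path? The computed paths say that the transition state is early in both members.

Now the end of each path, at `CC1=CN(Cc2ccccc2)CC1` and at `CC1=CN(c2ccc(C#N)cc2)CC1`. The reaction energy in electronic energy between the reactant and the product, each at its lowest located minimum at ωB97M-V/def2-TZVP//B3LYP-D3(BJ)/def2-SVP in the gas phase for the benzyl member, -45.5 kcal/mol, is higher than that for the 4-cyanophenyl member, -53.2 kcal/mol.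

I take one more look at the two barriers. The calculation also has it that the barrier in electronic energy above the reactant at its lowest located minimum at B3LYP-D3(BJ)/def2-SVP in the gas phase for the 4-cyanophenyl member, 7.4 kcal/mol, is lower than that for the benzyl member, 9.9 kcal/mol.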